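Here is the step I am stuck on: `C[N:9]1[C:8](=[O:1])[C:2](=O)[C:6](Cl)=[C:3]1C(F)(F)F>>C/[N:9]=[C:3](\C(F)(F)F)[C:6](Cl)=[C:2]=O.[C-:8]#[O+:1]`. Which bonds go, and how high is the climb?

Start with what the drawing gives you. The ring has five atoms: N9, C8, C2, C6 and C3. N9 carries a methyl group, and C8 next to it carries the carbonyl oxygen O1. C2, the other neighbour of C8, is a second carbonyl carbon. C6 carries chlorine, C3 carries a trifluoromethyl group, and a double bond joins C6 and C3. On the right of the arrow C8 and O1 stand alone as carbon monoxide, so two ring bonds must break: N9-C8 and C8-C2. In the drawing N9-C3 rises to a double bond, C2-C6 rises to a double bond, C8-O1 rises to a triple bond, and C6-C3 drops to a single bond.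

As drawn, from left to right, this step is a loss of carbon monoxide from a pyrrole-2,3-dione to an imidoylketene.

From the structures alone, what should one look for? The forecaster reasoned that N9-C8 and C8-C2 would differ. It thought a bond between two adjacent carbonyl carbons would be long and weak. It reasoned that the nitrogen lone pair would reinforce the amide bond N9-C8. The forecaster concluded that C8-C2 should break before N9-C8. It expected the nitrogen lone pair to push out the carbon monoxide only after the transition state, so that the path would run in two stages through a single transition state. It expected a central transition state because the bonds would be only partly broken at the energy peak and the second cleavage would still lie ahead. The forecaster argued that the weak bond and the conjugation gained in the open chain would ease the climb, and it reasoned that the lost amide delocalization would work against that.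

Now follow the path itself. The level is B3LYP-D3(BJ)/def2-SVP in the gas phase, the energies are given in electronic energy and a barrier is counted from the minimum at the reactant end of the path, unless something else is named. The bond orders are of Wiberg's kind, in the IAO basis.

Keep your eye on N9-C8 and C8-C2. 1% of the way along the stretch of the path in which the bonds change, the electronic energy at B3LYP-D3(BJ)/def2-SVP in the gas phase lies 9.4 kcal/mol above the minimum at the reactant end of the path; N9-C8 measures 1.42 Å (bond order 1.08), C8-C2 measures 1.69 Å (0.79).

How do N9-C8 and C8-C2 compare in timing? N9-C8 is half changed at 36% of the stretch of the path in which the bonds change, and C8-C2 is half changed at 43% of that stretch. The blind forecast that C8-C2 would change before N9-C8 along the path is one that these numbers lean against: they put N9-C8 ahead, though not by enough on every measure for a firm call.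

Where does the transition state lie? 62% of the stretch of the path in which the bonds change lies before the transition state.

Back to C8 and its two bonds. 62% of the way along the stretch of the path in which the bonds change, the electronic energy at B3LYP-D3(BJ)/def2-SVP in the gas phase lies 50.7 kcal/mol above the minimum at the reactant end of the path; N9-C8 measures 2.18 Å (bond order 0.25), C8-C2 measures 2.32 Å (0.20). The blind forecast that the transition state would be central does not hold: the two breaking bonds have made 78% of their change in bond order at the transition state, on average: by that measure (under 40% early, over 60% late) it is late; where it lies on the way, in per cent of the stretch, is another measure. On the shape of the path, the blind forecast that the path would run in two stages does not hold: the path has a single stage.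

How high is the climb? The calculation puts it at a 48.1 kcal/mol barrier above the minimum at the reactant end of the path, in electronic energy at ωB97M-V/def2-TZVP//B3LYP-D3(BJ)/def2-SVP in the gas phase. The path's own profile has a 50.7 kcal/mol barrier above the minimum at the reactant end of the path, in electronic energy at B3LYP-D3(BJ)/def2-SVP in the gas phase. The blind forecast of 33.0 kcal/mol for the barrier in electronic energy above the minimum at the reactant end of the path at B3LYP-D3(BJ)/def2-SVP in the gas phase lies 17.7 kcal/mol under the calculated value.

The path goes on beyond the point at 62% of the stretch of the path in which the bonds change: the energy there is still 8.8 kcal/mol above the minimum at the product end of the path. The step carries a 41.9 kcal/mol reaction energy between the minima at the two ends of the path, in electronic energy at B3LYP-D3(BJ)/def2-SVP in the gas phase. With the geometries unchanged, a better level, ωB97M-V/def2-TZVP, gives this step a reaction energy of +33.2 kcal/mol.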